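`C[C:7]1(C)[O:5][CH:3]=[C:2]1C(=O)C(F)(F)F>>C[C:7](C)=[C:2](C(=O)C(F)(F)F)[CH:3]=[O:5]`

`C[C:7]1(C)[O:5][CH:3]=[C:2]1c1ccc(C#N)cc1>>C[C:7](C)=[C:2](c1ccc(C#N)cc1)[CH:3]=[O:5]`

Taken from left to right as drawn, the one reaction is a four-electron ring opening of a 2H-oxete and so is the other.

In both the trifluoroacetyl member and the 4-cyanophenyl member, the left-hand side holds a four-membered ring of O5, C3, C2 and C7, with a double bond between C2 and C3, a hydrogen on C3 and two methyl groups on C7. The right-hand side of each reaction is an open chain: C3 and O5 belong to an aldehyde group on C2, and a double bond joins C2 to C7, the carbon with the two methyl groups. In each reaction O5-C7 breaks, and the ring is gone. O5-C3 rises to a double bond, C2-C7 rises to a double bond, and C3-C2 drops to a single bond. The one group changed between the members stands on C2, an atom whose bonds change, on the left-hand side and on the right-hand side alike. In the trifluoroacetyl member, C2 bears a trifluoroacetyl group through its carbonyl carbon, with the trifluoromethyl group beyond that carbon. In the 4-cyanophenyl member, C2 bears a benzene ring through one ring carbon, with the cyano group at the para position of that ring.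

Gas phase and electronic energy are common to the four reaction energies; lower means further towards the negative; at 1.0 kcal/mol or less apart, two reaction energies are too close to call; a reaction energy is, for both members, the difference between the reactant and the product, each at its lowest located minimum, left-hand side subtracted from right-hand side; structures are not part of the comparison: reactants and products are those optimised at B3LYP-D3(BJ)/def2-SVP for both levels.

For the reaction energy at M06-2X/def2-TZVP the calculation returns -11.0 kcal/mol for the trifluoroacetyl member and -15.4 kcal/mol for the 4-cyanophenyl member; the difference comes to 4.4 kcal/mol, and the lower value belongs to the 4-cyanophenyl member.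

At ωB97M-V/def2-TZVP, -10.4 kcal/mol is computed as the reaction energy of the trifluoroacetyl member, -15.7 kcal/mol as that of the 4-cyanophenyl member; the 4-cyanophenyl member's reaction energy is the lower of the two, by 5.3 kcal/mol.

Run the 4-cyanophenyl member's reaction forwards and the trifluoroacetyl member's backwards, on paper: the energy of that exchange is the 4-cyanophenyl member's reaction energy less the trifluoroacetyl member's.

The trifluoroacetyl member's reaction energy shifts by +0.6 kcal/mol between M06-2X/def2-TZVP and ωB97M-V/def2-TZVP; the 4-cyanophenyl member's shifts by -0.3 kcal/mol; that takes the difference from -4.4 kcal/mol to -5.3 kcal/mol: a change of 0.9 kcal/mol.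

In this class, where 368 pairs of 264 reactions are counted, a reaction energy shifts by 0.3 kcal/mol in the median, a difference by 0.4 kcal/mol (sizes only); eight in ten differences change by 0.8 kcal/mol at most; 296 pairs can be ranked at M06-2X/def2-TZVP, and at ωB97M-V/def2-TZVP the ranking is unchanged in 280, reversed in none and lost, as too close, in 16; that count includes this pair.

Looking ahead to the next pair of this class, no correction is applied: the difference at M06-2X/def2-TZVP is taken over at ωB97M-V/def2-TZVP, and eight times out of ten that misses by 0.8 kcal/mol or less; of the 296 ranked pairs the ranking survives in 280; for a single reaction energy the median shift, 0.3 kcal/mol, is not above the 0.4 kcal/mol by which a difference changes; the 0.8 kcal/mol reflects how the differences scatter, not how accurate either level is.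

In this pair the difference changes by 0.9 kcal/mol, outside the rule's 0.8 kcal/mol; at M06-2X/def2-TZVP as at ωB97M-V/def2-TZVP, the lower reaction energy belongs to the 4-cyanophenyl member.

How often such an estimate holds was counted on some computed cases of the class; for further cases it may hold less often.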